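`COc1ccc(/[N:5]=[CH:2]/[CH:9]=[CH:8]\[O:4][C:1](C)=O)cc1`

N5-C1 has to be made and O4-C1 has to be broken in `COc1ccc(/[N:5]=[CH:2]/[CH:9]=[CH:8]\[O:4][C:1](C)=O)cc1>>COc1ccc([N:5](/[CH:2]=[CH:9]\[CH:8]=[O:4])[C:1](C)=O)cc1`. The step drawn here, read from left to right, is a 1,5-shift of an acyl group from oxygen to nitrogen.

The reactant is an open chain apart from its aryl ring. N5-C2 is the double bond of an imine, and the only other substituent on N5 is a para-methoxyphenyl group. C2 carries one hydrogen and is joined through the single bond C2-C9 to another double bond, C9-C8. As drawn, the aryl ring and C9 stand trans across N5-C2. C9 and C8 each carry one hydrogen, and C8 bears O4. As drawn, C2 and O4 stand cis across C9-C8. O4 is the single-bonded oxygen of an acetate ester: C1 is its carbonyl carbon, bonded to O4, to a methyl group and to a carbonyl oxygen that carries no label. The reactant has no bond between N5 and C1. The chain N5, C2, C9, C8, O4 links the atom that receives the acetyl group to the atom that holds it.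

Four other bonds change along that chain. C8-O4 rises to a double bond and C9-C8 drops to a single bond. C2-C9 rises to a double bond and N5-C2 drops to a single bond. The hydrogens on C2, C9 and C8 stay where they are, and the acetyl group keeps its methyl group and its carbonyl oxygen. The aryl ring stays on N5.

The product is an amide and an aldehyde in one molecule: N5 now bears C1, C2 and the aryl ring, O4 is the aldehyde oxygen on C8, and N5 and C8 stand cis across the new double bond C2-C9.

Counted from the reactant at its lowest located minimum; in this class one molecule passes through the saddle point; all at B3LYP-D3(BJ)/def2-SVP, geometries and harmonic frequencies too, as an ideal gas at 298.15 K and 1 atm. From electronic to Gibbs free energy a barrier adds three changes: zero-point energy, thermal enthalpy, and entropy times minus the temperature. This reaction's barrier: 12.8 kcal/mol in electronic energy, 15.3 kcal/mol in free energy; the correction is +2.5 kcal/mol. By itself the entropy term is +3.4 kcal/mol: on one molecule's way to the saddle point, translation and nearly all rotation stay as they were. 96 reactions counted for the class: a median correction of +2.0 kcal/mol, four in five between +1.2 kcal/mol and +2.5 kcal/mol; here it lies at the upper end of that range. Among these reactions a correction of +2.0 kcal/mol brought the electronic barrier to the one in free energy, within a margin of 0.8 kcal/mol, in at least four cases in five. For this reaction the sum is 14.8 kcal/mol, the computed barrier 15.3 kcal/mol: a gap of 0.5 kcal/mol, inside the margin.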